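The forecaster's first thought on seeing `[H]/[N:1]=[CH:9]/[N:6](C)[OH:5].C[CH2:4]C>>C[N@H+:6]([O-:5])[C@@H:9]([NH2:1])[CH:4](C)C` was that an unactivated carbon-hydrogen bond of propane would have to add across the carbon-nitrogen bond N6-C9. Partner A is `[H]/[N:1]=[CH:9]/[N:6](C)[OH:5]`, which bears N1, H5, O5, N6 and C9, and partner B is `C[CH2:4]C`, which bears C4 and H4.

Here is what the drawing alone gives. H4 moves from C4 to N6, C4 joins C9, and H5 moves from O5 to N1. Three bonds form (H4-N6, C4-C9, N1-H5) and two break (C4-H4, O5-H5). C9-N1, drawn double, drops to a single bond. In the drawn product N6 carries a positive charge and O5 a negative one.

Now the forecaster's line of thought, kept short for later comparison. It reasoned that C4, H4, N6 and C9 would have to pass through a tight, poorly overlapped arrangement. The forecaster judged that neither partner would be a good hydride donor or acceptor. It reasoned that propane would offer no stabilizing substituent at C4 and that C9 would be only modestly electrophilic. Breaking a strong alkane carbon-hydrogen bond in such a geometry should demand a barrier above those of ordinary polar additions. The forecaster expected the step to be uphill because the product would carry separated charges. It concluded that this would push the transition state toward the product side and that the transition state would be late. The forecaster pictured the carbon-hydrogen bond of propane as largely broken at that point and the bond from H4 to N6 as still stretched. It reasoned that the proton relay to N1 would come behind the main event. It expected O5-H5 to be only moderately elongated because positive charge building at N6 would drive that relay.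

Now to the calculation. What follows is electronic energy at ωB97M-V/def2-TZVP on geometries from B3LYP-D3(BJ)/def2-SVP in the gas phase wherever nothing else is named, with each barrier counted from the complex of the two partners. Taking the whole step at once, the calculation has a reaction energy of 5.1 kcal/mol in electronic energy between the minima at the two ends of the path at ωB97M-V/def2-TZVP//B3LYP-D3(BJ)/def2-SVP in the gas phase. How high is the climb? The step has to clear a 79.8 kcal/mol barrier in electronic energy above the complex of the two partners at ωB97M-V/def2-TZVP//B3LYP-D3(BJ)/def2-SVP in the gas phase. The blind forecast of 62.0 kcal/mol for the barrier in electronic energy above the complex of the two partners at ωB97M-V/def2-TZVP//B3LYP-D3(BJ)/def2-SVP in the gas phase lies 17.8 kcal/mol under the calculated value.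

Next comes the geometry, beginning with the hydrogen in transit from C4 to N6. On the carbon side the path has C4-H4 at 1.10 Å at the reactant end of the path and then C4-H4 at 1.61 Å at the transition state. For the bond from H4 to N6, the calculation has H4-N6 at 1.04 Å at the product end of the path and then H4-N6 at 1.17 Å at the transition state. The forecast of 1.30 Å for H4-N6 is 0.13 Å longer than the calculated value.

Now the hydroxyl hydrogen. At O5 the optimised structures have O5-H5 at 0.99 Å at the reactant end of the path and then O5-H5 at 1.01 Å at the transition state. The forecast of 1.15 Å for O5-H5 is 0.14 Å longer than the calculated value.

Two new bonds remain to be looked at. Between the two carbons the path carries C4-C9 at 2.28 Å and then C4-C9 at 1.54 Å at the product end of the path. At the receiving nitrogen it carries N1-H5 at 1.74 Å at the transition state and then N1-H5 at 1.03 Å at the product end of the path.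

What about the frontier orbitals of the two partners? The gap from the HOMO of partner A to the LUMO of partner B at B3LYP-D3(BJ)/def2-SVP, 7.3 eV, is smaller than the gap from the HOMO of partner B to the LUMO of partner A at B3LYP-D3(BJ)/def2-SVP, 9.3 eV. Lengths still leave open how far each bond has come, and the electrons need a count as well. The bond orders are of Wiberg's kind, in the IAO basis and the charges are IAO charges, at B3LYP-D3(BJ)/def2-SVP. For the charge between the partners, partner A has given up 0.07 e of charge at the transition state, and partner B has taken up 0.07 e of charge at the transition state.

Bond by bond, the bond order of H4-N6 at the transition state, 0.55, is larger than that of C4-C9, 0.32. On the hydrogen side, the bond order of C4-H4 at the transition state, 0.24, is smaller than that of O5-H5, 0.72. For the proton's new bond, the bond order of N1-H5 at the transition state, 0.15, is smaller than that of C4-C9, 0.32. The old double bond and its neighbour in partner A show C9-N1 with a bond order of 1.71 at the transition state and N6-C9 with a bond order of 0.86.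

As percentages, C4-H4 stands at 75% of its change in bond order, and H4-N6 stands at 64% of its change in bond order. Going on through the list, C4-C9 stands at 32% of its change in bond order, and N1-H5 stands at 7% of its change in bond order. The hydroxyl side gives the same kind of figure: O5-H5 stands at 7% of its change in bond order. Along the path N1-H5 and O5-H5 change together. Along the path C4-H4 changes before O5-H5. The path runs in one stage, with a synchronicity of 0.56 at the transition state. On average the several forming and breaking bonds stand at 37% of their change in bond order at the transition state. The blind forecast that the transition state would be late does not hold: this is an early transition state.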